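What could the forecaster see, and what not? It saw the reaction as drawn, `[Br:2][CH2:4]CCC[N:6]([C@@H](c1ccc(cc1)C#N)c1ccnc(Nc2ccc(cc2)C#N)n1)CC>>c1c(ccc(C#N)c1)[C@H]([N+:6]1(CC)CCC[CH2:4]1)c1ccnc(Nc2ccc(C#N)cc2)n1.[Br-:2]`, and it was told which bonds change. Between the two sides N6-C4 forms and C4-Br2 breaks. No energy and no length of any calculation reached it. The change drawn is a displacement of bromide by an amine of the same chain, which closes a ring.

What has to be known to estimate a barrier from that drawing alone? The forecaster reasoned that charges would separate in this step. It argued that the step should be considerably harder in the gas phase, with nothing there to stabilise the developing ammonium and bromide charges. It expected help from the five-membered closure. The chain should hold the nitrogen lone pair close to C4, and little entropy should be lost. The forecaster expected the substituents on N6 to hamper the attack. The cyanophenyl and pyrimidinyl groups should also reduce the nucleophilicity of N6 and destabilise the positive charge building on it. Nearby polarised hydrogens might contact the departing bromide, and the large framework might spread out the charge. Bromide should be a good leaving group. The forecaster weighed these effects against each other and committed to one figure for the barrier. It expected C4-Br2 to be strongly stretched at the saddle point. N6-C4 should be fairly advanced there, while staying clearly longer than the final bond.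

Each of those claims needs its own number, and the height of the barrier comes up for testing ahead of the rest. The neural network potential OrbMol v2 provided both energies and geometries. Gas-phase free energy (298 K and 1 atm, low modes after Grimme) is meant, counted from the starting minimum. For the step as drawn the computation shows a barrier of 28.8 kcal/mol. The blind guess of 24.0 kcal/mol for the barrier turned out 4.8 kcal/mol too low. The path was followed from a single initial conformer.

What separates the two sides in energy? The computed answer is a 17.0 kcal/mol reaction energy, from the first minimum to the last, the products staying together as an ion pair.

And what bonding remains at the transition state? The Wiberg bond orders come from GFN2-xTB. The transition state carries an N6-C4 bond order of 0.36 at the saddle and a C4-Br2 bond order of 0.50.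

Bond orders alone leave the lengths open, so those must be asked for separately. Now the bond that breaks. The optimised reactant has C4-Br2 measuring 1.96 Å at the reactant end of the path, and the saddle point has a C4-Br2 distance of 2.55 Å at the saddle. The forecast of 2.65 Å for C4-Br2 turned out 0.10 Å too long.

What remains is the bond that forms. The product has an N6-C4 separation of 1.54 Å at the product end of the path, and the saddle point has N6-C4 at 2.00 Å in the transition structure. The forecast of 2.05 Å for N6-C4 lay 0.05 Å too long. The potential mimics ωB97M-V/def2-TZVPD. The reaction energy is uphill only because nothing solvates the ions in the gas phase: in a polar solvent such a ring closure runs downhill, to the ammonium salt.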